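`COC(=O)C[C:5](CC(=O)OC)([SiH3:7])[C:6]#[N:8]`

The question: what barrier and what reaction energy does each level of theory give for the step below, and by how much does each barrier stand apart from the barrier at the level that supplied the geometries?

The quaternary carbon C5 carries four groups: a silyl group with Si7, a cyano group made of C6 and N8, and two identical arms, each a methylene joined to a methyl ester. The silicon bears three hydrogens, and N8 is bonded to C6 alone. The reaction as drawn is `COC(=O)C[C:5](CC(=O)OC)([SiH3:7])[C:6]#[N:8]>>COC(=O)C[C:5](CC(=O)OC)=[C:6]=[N:8][SiH3:7]`.

The step drawn here, read from left to right, is a 1,3 shift of silicon from carbon to nitrogen in alpha-silyl nitriles.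

Reading the two sides, Si7-N8 forms and Si7-C5 breaks. C5-C6 rises to a double bond. C6-N8 is drawn triple on the left and double on the right. The two ester arms on C5 are drawn alike on both sides.

The saddle point and the minima on both sides were optimised at B3LYP-D3(BJ)/def2-SVP, in the gas phase; every other level is a single point on those structures. How high does the saddle point stand above the reactant at each level? Where does the product stand? How large is each shift against the level of the geometries, and in which direction?

For what comes now, unless something else is named, barriers are counted from the reactant at its lowest located minimum and given in electronic energy, in the gas phase, at B3LYP-D3(BJ)/def2-SVP.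

The reference is the level that supplied the geometries, where the calculation finds a barrier of 52.0 kcal/mol at B3LYP-D3(BJ)/def2-SVP in the gas phase, in electronic energy, above the reactant at its lowest located minimum. The single points come next, taken by name. The first of them yields a barrier of 52.6 kcal/mol at B3LYP/6-31G(d)//B3LYP-D3(BJ)/def2-SVP in the gas phase, in electronic energy, above the reactant at its lowest located minimum. The second brings a barrier of 50.2 kcal/mol at B3LYP-D3(BJ)/def2-TZVP//B3LYP-D3(BJ)/def2-SVP in the gas phase, in electronic energy, above the reactant at its lowest located minimum. A third single point has a barrier of 50.4 kcal/mol at PBE0-D3(BJ)/def2-SVP//B3LYP-D3(BJ)/def2-SVP in the gas phase, in electronic energy, above the reactant at its lowest located minimum. The fourth comes to a barrier of 50.3 kcal/mol at M06-2X/def2-TZVP//B3LYP-D3(BJ)/def2-SVP in the gas phase, in electronic energy, above the reactant at its lowest located minimum. The series closes with a barrier of 54.0 kcal/mol at ωB97X-D/def2-SVP//B3LYP-D3(BJ)/def2-SVP in the gas phase, in electronic energy, above the reactant at its lowest located minimum.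

Now the other end of the path, the product against the reactant. The level of the geometries gives a reaction energy of 5.4 kcal/mol at B3LYP-D3(BJ)/def2-SVP in the gas phase, in electronic energy, between the reactant and the product, each at its lowest located minimum. The first two single points give a reaction energy of 6.0 kcal/mol at B3LYP/6-31G(d)//B3LYP-D3(BJ)/def2-SVP in the gas phase, in electronic energy, between the reactant and the product, each at its lowest located minimum and a reaction energy of 4.2 kcal/mol at B3LYP-D3(BJ)/def2-TZVP//B3LYP-D3(BJ)/def2-SVP in the gas phase, in electronic energy, between the reactant and the product, each at its lowest located minimum. The third and fourth give a reaction energy of 7.0 kcal/mol at PBE0-D3(BJ)/def2-SVP//B3LYP-D3(BJ)/def2-SVP in the gas phase, in electronic energy, between the reactant and the product, each at its lowest located minimum and a reaction energy of 6.8 kcal/mol at M06-2X/def2-TZVP//B3LYP-D3(BJ)/def2-SVP in the gas phase, in electronic energy, between the reactant and the product, each at its lowest located minimum. The fifth gives a reaction energy of 8.3 kcal/mol at ωB97X-D/def2-SVP//B3LYP-D3(BJ)/def2-SVP in the gas phase, in electronic energy, between the reactant and the product, each at its lowest located minimum.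

That leaves each barrier set against the reference, in the same order of levels. For the first single point, in electronic energy in the gas phase, the change from B3LYP-D3(BJ)/def2-SVP to B3LYP/6-31G(d)//B3LYP-D3(BJ)/def2-SVP moves the barrier, counted from the reactant at its lowest located minimum, by 0.6 kcal/mol: the two values count as about the same. For the second, in electronic energy in the gas phase, the change from B3LYP-D3(BJ)/def2-SVP to B3LYP-D3(BJ)/def2-TZVP//B3LYP-D3(BJ)/def2-SVP lowers the barrier, counted from the reactant at its lowest located minimum, by 1.8 kcal/mol. With the third, in electronic energy in the gas phase, the change from B3LYP-D3(BJ)/def2-SVP to PBE0-D3(BJ)/def2-SVP//B3LYP-D3(BJ)/def2-SVP lowers the barrier, counted from the reactant at its lowest located minimum, by 1.6 kcal/mol. With the fourth, in electronic energy in the gas phase, the change from B3LYP-D3(BJ)/def2-SVP to M06-2X/def2-TZVP//B3LYP-D3(BJ)/def2-SVP lowers the barrier, counted from the reactant at its lowest located minimum, by 1.7 kcal/mol. And with the fifth, in electronic energy in the gas phase, the change from B3LYP-D3(BJ)/def2-SVP to ωB97X-D/def2-SVP//B3LYP-D3(BJ)/def2-SVP raises the barrier, counted from the reactant at its lowest located minimum, by 2.0 kcal/mol.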